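Methyl groups and one amino group sit on and next to the reacting atoms of this reaction: `C[NH:7][CH3:8].C/[N:3]=[CH:6]/N>>C[N:3]([C@H:6](N)[NH:7]C)[CH3:8]`. Two carbon-nitrogen bonds form, a carbon-nitrogen bond breaks and a carbon-nitrogen double bond becomes a single bond: this pattern the step shares with the other members of its class, steps that start from two molecules, all from a public data set, all recomputed at one level. Of a structure only the changing bonds, and which of them have an atom in common, decide on membership; 10 non-hydrogen atoms is the largest member's size.

What does each molecule bring to the reacting atoms? The first molecule is dimethylamine. Its nitrogen, N7, carries one hydrogen and two methyl groups, and the carbon of one of these methyl groups is C8. The second molecule is a formamidine. Its carbon C6 carries one hydrogen and an amino group and stands double-bonded to N3, and N3 carries a methyl group.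

Which bonds change, and between which atoms? C6-N7 forms, and this joins the amine nitrogen to the carbon of the double bond. In the same step N3-C8 forms and C8-N7 breaks, which gives the labelled methyl carbon a new nitrogen partner. C6-N3 drops to a single bond.

What shape do the reacting atoms take at the saddle point? There they form a ring of four atoms, with C6, N7, C8 and N3 in that order round it.

What is new in the product? C6 now bears three nitrogens, N3, N7 and the amino nitrogen, and one hydrogen, and the drawing fixes its configuration. N3 now bears two methyl groups, and N7 bears one methyl group and one hydrogen.

B3LYP-D3(BJ)/def2-SVP for energies, geometries and harmonic frequencies alike, ideal gases at 298.15 K and 1 atm each; in this class two molecules meet at the saddle point, and barriers count from the separated molecules. The Gibbs free energy of activation is the electronic barrier plus the changes in zero-point energy and thermal enthalpy, plus the entropy term, which is minus the temperature times the change in entropy. In electronic energy the barrier is 75.3 kcal/mol, in free energy 86.9 kcal/mol: this step's correction comes to +11.6 kcal/mol. At the saddle point the two partners travel and tumble as one body; the free motion that is lost shows in the entropy term, +12.1 kcal/mol by itself.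

Over 102 counted steps of the class: a median correction of +13.9 kcal/mol, +12.0 kcal/mol to +15.1 kcal/mol for four in five; this step's correction lies under that range. To estimate a further step of this class, add 13.9 kcal/mol to its electronic barrier and expect to be within 1.9 kcal/mol, as for at least four in five counted steps. 75.3 kcal/mol plus 13.9 kcal/mol makes 89.2 kcal/mol; computed: 86.9 kcal/mol; the gap, 2.3 kcal/mol, lies outside the margin.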